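Start with what sits on the reacting atoms in `C[N+:7](=[CH2:8])[N-:2]C(=O)C(F)(F)F.Fc1cccc([C:6]#[CH:1])c1>>C[N:7]1[CH2:8][C:6](c2cccc(F)c2)=[CH:1][N:2]1C(=O)C(F)(F)F`.

As drawn, from left to right, this step is a 1,3-dipolar cycloaddition of an azomethine imine to an alkyne.

The azomethine imine `[CH2:8]=[N+:7](C)[N-:2]C(=O)C(F)(F)F` has a plain methylene end, C8, with two hydrogens on it and a double bond to N7. N7 carries a methyl group and the formal positive charge, and it is bonded to N2. N2 carries the formal negative charge and a trifluoroacetyl group, attached through the carbonyl carbon. The alkyne `[CH:1]#[C:6]c1cccc(F)c1` is a terminal one: C1 has a single hydrogen, and C6 carries the aryl ring, with the fluorine meta to the alkyne on that ring. C6-C1 is a triple bond here.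

On the product side stands `C[N:7]1[CH2:8][C:6](c2cccc(F)c2)=[CH:1][N:2]1C(=O)C(F)(F)F`. C8-C6 forms, joining the methylene carbon to the aryl-bearing alkyne carbon. N2-C1 forms, joining the acylated nitrogen to the alkyne carbon with the hydrogen. C8-N7 drops to a single bond, and C6-C1 appears in the product as a double bond. The new ring has five atoms, running N7, C8, C6, C1, N2, and the two formal charges are gone from the drawing.

The geometries are those optimised in the gas phase, and a solvent model enters by single-point energies on them; barriers are told in electronic energy, at B3LYP-D3(BJ)/def2-SVP; barriers are heights above the separated molecules.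

From the gas phase to a conductor-like polarizable continuum model of toluene this step's barrier goes from 7.1 kcal/mol to 9.3 kcal/mol; the shift with the change of medium is +2.2 kcal/mol.

Across the 187 steps counted in this class, the same change of medium shifts the barrier by +1.7 kcal/mol in the median, and by +1.0 kcal/mol to +3.0 kcal/mol in eight of ten; this step belongs to those counted and lies within that span.

Should a further step of the class come up, the barrier in the gas phase plus 1.7 kcal/mol serves as the estimate of the one in the conductor-like model of toluene; that estimate has a margin of 1.3 kcal/mol (so far does the span reach from its median); that margin is on the change of medium alone; with 1.3 kcal/mol of margin on 1.7 kcal/mol, eight cases of ten share the sign of the shift, while its size runs from +1.0 kcal/mol to +3.0 kcal/mol.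

On the present step 7.1 kcal/mol plus 1.7 kcal/mol comes out at 8.8 kcal/mol, beside 9.3 kcal/mol computed in the conductor-like model of toluene, so that 0.5 kcal/mol lies between the two, inside the margin; had nothing been added, 2.2 kcal/mol would lie between the two.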